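Which groups sit on or next to the reacting atoms? The step as drawn is `[N-:6]=[N+:9]=[O:3].COB(OC)[CH:4]=[CH2:7]>>COB(OC)[C@@H:4]1[N:6]=[N:9][O:3][CH2:7]1`.

On the left, nitrous oxide, `[N-:6]=[N+:9]=[O:3]`, is a chain of three atoms: the terminal nitrogen N6 carries the negative formal charge, the middle nitrogen N9 the positive one, and the oxygen O3 stands at the other end. Its partner, `[CH2:7]=[CH:4]B(OC)OC`, has a carbon-carbon double bond between C4 and C7. C4 bears one hydrogen and a boron atom with two methoxy groups on it, and C7 is a methylene end.

The step drawn here, read from left to right, is a 1,3-dipolar cycloaddition of nitrous oxide to an alkene.

Which bonds differ between the two sides? Two bonds form. O3-C7 is a new bond at the methylene end, and N6-C4 is a new bond at the carbon that bears boron. C7-C4 drops to a single bond, and O3-N9 drops to a single bond.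

What stands on the right? The product, `COB(OC)[C@H:4]1[CH2:7][O:3][N:9]=[N:6]1`, is one molecule with a ring of five atoms, running C4, N6, N9, O3, C7 and back to C4. No atom in it carries a formal charge. C4 now has four different partners: hydrogen, boron, N6 and C7. The product is drawn with one defined configuration at this carbon.

The geometries come from B3LYP-D3(BJ)/def2-SVP and stay the same at both levels; each reaction energy is taken between the separate, relaxed molecules of the two sides; all energies are electronic energies in the gas phase. For this step the calculation gives a reaction energy of -7.4 kcal/mol at B3LYP-D3(BJ)/def2-SVP and of -10.8 kcal/mol at ωB97M-V/def2-TZVP; that is a shift of -3.4 kcal/mol. Among the 152 steps counted for this class, the same change of level shifts the reaction energy by -5.0 kcal/mol in the median, by -6.2 kcal/mol to -3.9 kcal/mol in eight of ten; among those counted, this step lies over that span. For a further step of this class, the reaction energy at ωB97M-V/def2-TZVP is estimated as the one at B3LYP-D3(BJ)/def2-SVP less 5.0 kcal/mol, usually to within 1.2 kcal/mol, as far as that span reaches from the median; the margin is on the shift between the two levels alone, not on how accurate either level is. This step by the rule: -7.4 kcal/mol less 5.0 kcal/mol comes to -12.4 kcal/mol, against -10.8 kcal/mol at ωB97M-V/def2-TZVP; 1.6 kcal/mol apart, outside the margin.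

How often such an estimate holds was counted on some computed cases of the class; for further cases it may hold less often.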